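Note to self, reading off the drawing: an imine at one end of the chain, a ketenimine at the other, and the reacting atoms all sit in or right next to those two groups: `[H]/[N:2]=[CH:7]\[CH:3]=[C:9]=N>>N=[C:9]1[CH:3]2[NH:2][CH:7]12`. In this step a carbon-carbon bond forms, a carbon-nitrogen bond forms, a carbon-carbon double bond becomes a single bond and a carbon-nitrogen double bond becomes a single bond; the steps of its class, steps that start from one molecule, taken from a public data set and computed anew, all share this pattern of bonds between the same elements. Of a structure only the changing bonds, and which of them have an atom in common, decide on membership; 9 non-hydrogen atoms is the largest member's size. The reactant is an open chain of five non-hydrogen atoms. N2 is the imine nitrogen and carries one hydrogen. C7 is the imine carbon, carries one hydrogen and is singly bonded to C3. C3 also carries one hydrogen and is doubly bonded to C9. C9 has no hydrogen: it is the central carbon of the ketenimine, with one double bond to C3 and one to the terminal nitrogen, which bears a hydrogen of its own. In the step, C7-C9 forms and C3-N2 forms, while C3-C9 drops to a single bond and C7-N2 drops to a single bond. At the saddle point the reacting atoms form a ring of four atoms. The product is bicyclic: a ring of three carbons and a ring of two carbons and N2 share one edge. C3 and C7 are the shared atoms, each now bonded to both N2 and C9; N2 is now an amine nitrogen, and C9 is now a ring carbon bearing the imine to the terminal nitrogen. The two barriers told here count from the minimum at the reactant end of the path; in this class one molecule passes through the saddle point; all at B3LYP-D3(BJ)/def2-SVP in the gas phase, the geometries and harmonic frequencies too. To the electronic barrier is added the change in zero-point energy, the energy that a molecule's vibrations keep even at absolute zero. In electronic energy the barrier is 80.5 kcal/mol, with zero-point energy 79.0 kcal/mol: this step's correction comes to -1.5 kcal/mol. Four in five of 77 counted steps of the class show a correction from -2.8 kcal/mol to -0.5 kcal/mol, median -1.9 kcal/mol; this step's correction lies inside that range. With 1.9 kcal/mol taken off, the electronic barrier met the barrier with zero-point energy within 1.4 kcal/mol in at least four of five counted steps; the same serves for a further step of the class. Here: 78.6 kcal/mol with the median correction, 79.0 kcal/mol by the calculation: 0.4 kcal/mol apart, inside the margin.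

How often such an estimate holds was counted on some computed cases of the class; for further cases it may hold less often.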